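`C[N+:6](C)([O-:5])[CH:8]1CC(C(F)(F)F)(C(F)(F)F)[CH2:9]1`

Two methyl groups and an oxygen, O5, sit on the nitrogen N6 in the reaction as drawn, `C[N+:6](C)([O-:5])[CH:8]1CC(C(F)(F)F)(C(F)(F)F)[CH2:9]1>>C[N:6](C)[OH:5].FC(F)(F)C1(C(F)(F)F)C[CH:8]=[CH:9]1`.

The step drawn here, read from left to right, is a Cope elimination.

The starting molecule is built on a four-membered carbon ring. N6 is joined to the ring carbon C8 and bears a formal positive charge, while O5 is bonded to N6 alone and bears a formal negative charge. C8 carries one hydrogen besides N6. Its ring neighbour C9 is a methylene carbon with two hydrogens, one of them named H9. C9 is also bonded to a ring carbon that bears two trifluoromethyl groups, and that carbon is joined to C8 through an unlabelled methylene group. The reacting atoms are therefore N6 and O5 on the nitrogen side, and C8, C9 and H9 on the ring side. H9-C9 breaks and H9-O5 forms. C8-N6 breaks. C9-C8 rises to a double bond. The step gives two molecules. One is the cyclobutene `FC(F)(F)C1(C(F)(F)F)[CH:9]=[CH:8]C1`, in which C8 and C9 each bear one hydrogen and share the new double bond. The other is the neutral hydroxylamine `C[N:6](C)[OH:5]`, in which O5 now bears the former H9 and N6 carries no formal charge.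

Measured from the reactant at its lowest located minimum, the two barriers share one level, B3LYP-D3(BJ)/def2-SVP in the gas phase, which also gave geometries and harmonic frequencies; in this class one molecule passes through the saddle point. The energy that vibrations keep at absolute zero, the zero-point energy, differs between starting point and saddle point: that difference is added to the electronic barrier. This step's barrier goes from 23.5 kcal/mol in electronic energy to 19.4 kcal/mol with zero-point energy: by -4.1 kcal/mol. 86 steps of the class are counted: their median correction is -4.3 kcal/mol, and four of five run from -4.8 kcal/mol to -3.6 kcal/mol; this step's correction lies inside that range. An estimate for a further step of the class: its electronic barrier with 4.3 kcal/mol taken off, give or take 0.7 kcal/mol; at least four counted steps in five bear that out. For this step the median correction gives 19.2 kcal/mol, the computed barrier 19.4 kcal/mol: a gap of 0.2 kcal/mol, inside the margin.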